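`[CH:6]#[N+:2][CH2-:8].C[C:1](Oc1ccccc1)=[CH2:3]`

Two groups sit on C1 of the alkene `C[C:1](Oc1ccccc1)=[CH2:3]`: a methyl group and a phenoxy group, the latter joined through its oxygen. The other alkene carbon, C3, is an unsubstituted methylene end. The second molecule, `[CH:6]#[N+:2][CH2-:8]`, is a chain of three heavy atoms. At one end stands C6, a carbon with one hydrogen and a triple bond to N2; the central N2 bears a formal positive charge; at the other end stands C8, a methylene carbon with a formal negative charge.

Each end of this chain can meet either alkene carbon, and this gives a fork with two pairings. Path 2 joins C6 to C1 and C8 to C3, as drawn in `[CH:6]#[N+:2][CH2-:8].C[C:1](Oc1ccccc1)=[CH2:3]>>C[C@:1]1(Oc2ccccc2)[CH:6]=[N:2][CH2:8][CH2:3]1`. Path 1 joins C6 to C3 and C8 to C1, as drawn in `[CH:6]#[N+:2][CH2-:8].C[C:1](Oc1ccccc1)=[CH2:3]>>C[C@@:1]1(Oc2ccccc2)[CH2:8][N:2]=[CH:6][CH2:3]1`. Two bonds form on each path, and the double bond C1-C3 drops to a single bond and the triple bond C6-N2 to a double bond on both. Each pairing closes a five-membered ring, `C[C@:1]1(Oc2ccccc2)[CH:6]=[N:2][CH2:8][CH2:3]1` on path 2 and `C[C@:1]1(Oc2ccccc2)[CH2:3][CH:6]=[N:2][CH2:8]1` on path 1. The ring of path 2 runs C1, C6, N2, C8, C3, and that of path 1 runs C1, C8, N2, C6, C3. The products thus differ in the neighbour of the carbon that bears the methyl and phenoxy groups: C6 on path 2, C8 on path 1.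

What would one expect from these structures? The forecaster reasoned, probably mistakenly, that the negatively charged C8 would be the nucleophilic end of the chain and that C6 would be its electrophilic end; in a nitrile ylide like this one, the nucleophilic end is usually the nitrile carbon, C6. The forecaster reasoned that the phenoxy oxygen would push electron density onto C3 and that C1 could carry positive charge next to that oxygen. The forecaster expected that the filled orbital of the alkene would meet the empty orbital of the chain, with C3 bonding to C6 and C8 closing onto C1. Still taking C8 as the nucleophilic end, the forecaster judged that path 2 would invert these matches and would develop charge against the natural polarization of both partners. The forecaster expected that path 1 would have the lower barrier.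

Unless something else is named, barriers are counted from the separated molecules and given in electronic energy, in the gas phase, at ωB97M-V/def2-TZVP//B3LYP-D3(BJ)/def2-SVP. The blind forecast that path 1 would have the lower barrier does not hold: the barrier in electronic energy above the separated molecules at ωB97M-V/def2-TZVP//B3LYP-D3(BJ)/def2-SVP in the gas phase on path 2, 11.9 kcal/mol, and that on path 1, 12.4 kcal/mol, are about the same.

The next question concerns the saddle points themselves. Bond orders are Wiberg bond orders in the IAO basis and charges are IAO charges, at B3LYP-D3(BJ)/def2-SVP. Following path 2 to its saddle point, the optimised structure has lengths of 2.46 Å for C6-C1 and 2.36 Å for C8-C3 at the transition state of path 2. At the transition state of path 2, C8-C3 and C6-C1 are about equally far along. Path 1 comes to a saddle point with lengths of 2.37 Å for C6-C3 and 2.42 Å for C8-C1 at the transition state of path 1, and C6-C3 and C8-C1 are about equally far along at the transition state of path 1. As for the position along the path, the transition state is early in both paths.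

With both saddle points described, the two barriers can be set side by side: the barrier in electronic energy above the separated molecules at ωB97M-V/def2-TZVP//B3LYP-D3(BJ)/def2-SVP in the gas phase of path 1 and that of path 2 lie 0.5 kcal/mol apart, which counts as about the same. In the calculation, path 2 and path 1 lie too close to name a winner.

The charges at the saddle points allow an atom-by-atom comparison of the two paths. The atom C6 meets C1 on one path and C3 on the other. For this atom, the charge on C6 at the transition state of path 1, -0.11 e, is more positive than that at the transition state of path 2, -0.16 e. The methylene end of the chain appears as C8 with a charge of -0.20 e at the transition state of path 2 and C8 with a charge of -0.22 e at the transition state of path 1. The alkene carbons on path 2 appear as C1 with a charge of 0.21 e at the transition state of path 2 and C3 with a charge of -0.39 e. Those on path 1 appear as C1 with a charge of 0.16 e at the transition state of path 1 and C3 with a charge of -0.32 e.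

For the two ring products, the reaction energy in electronic energy between the separate, relaxed molecules of the two sides at ωB97M-V/def2-TZVP//B3LYP-D3(BJ)/def2-SVP in the gas phase on path 2, -71.7 kcal/mol, and that on path 1, -72.6 kcal/mol, are about the same. Beside the barriers named above stands a second pair: the barrier in electronic energy above the separated molecules at B3LYP-D3(BJ)/def2-SVP in the gas phase on path 2, 8.6 kcal/mol, and that on path 1, 8.9 kcal/mol, are about the same.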